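`[CH:5]#[N+:7][CH2-:9].C[C:6]#[C:8]c1ccccc1Cl`

Two bonds have to be made and none is drawn as broken: C5-C8 and C9-C6 are the new links in `[CH:5]#[N+:7][CH2-:9].C[C:6]#[C:8]c1ccccc1Cl>>C[C:6]1=[C:8](c2ccccc2Cl)[CH:5]=[N:7][CH2:9]1`. One reactant, `[CH:5]#[N+:7][CH2-:9]`, is a chain of three heavy atoms. C5 at one end carries a hydrogen, N7 in the middle bears a formal positive charge, and C9 at the other end is a methylene carbon with a formal negative charge. The other reactant, `C[C:6]#[C:8]c1ccccc1Cl`, holds a carbon-carbon triple bond, C8-C6. C6 bears a methyl group, and C8 bears a phenyl ring with a chlorine atom on the ring carbon next to the point of attachment. C6 and C8 carry different groups, so the two ends of the triple bond are distinct, and the drawing pairs C5 with C8 and C9 with C6. The step drawn here, read from left to right, is a 1,3-dipolar cycloaddition of a nitrile ylide to an alkyne.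

The product, `C[C:6]1=[C:8](c2ccccc2Cl)[CH:5]=[N:7][CH2:9]1`, contains a five-membered ring and carries no formal charges. In that ring C9 stands between N7 and C6, and C5 stands between N7 and C8. C8-C6 is a triple bond on the left of the drawing and a double bond on the right, and so is C5-N7. The methyl group stays on C6 and the chlorophenyl group stays on C8, so neither substituent has a drawn bond that changes.

Two conventions apply to all that comes next. Unless something else is named, an energy here is an electronic energy at B3LYP-D3(BJ)/def2-SVP in the gas phase, and a barrier is counted from the complex of the two partners. Charges are IAO charges and bond orders are Wiberg bond orders in the IAO basis.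

Where does the transition state lie? The transition state lies at 26% of the stretch of the path in which the bonds change. The pairs of atoms to look at are C5 with C8 and C9 with C6. 26% of the way along the stretch of the path in which the bonds change the electronic energy at B3LYP-D3(BJ)/def2-SVP in the gas phase lies 13.8 kcal/mol above the complex of the two partners; C5-C8 measures 2.48 Å (bond order 0.18), C9-C6 measures 2.41 Å (0.23).

How high is the barrier? The calculation gives a 13.8 kcal/mol barrier in electronic energy above the complex of the two partners at B3LYP-D3(BJ)/def2-SVP in the gas phase. Beside it stands a 14.8 kcal/mol barrier in electronic energy above the complex of the two partners at ωB97M-V/def2-TZVP//B3LYP-D3(BJ)/def2-SVP in the gas phase.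

How far have the two forming bonds changed at the transition state? At the transition state the two forming bonds stand, on average, at 20% of their change in bond order; under 40% counts as early and over 60% as late, so it is early; the per cent of the stretch measures something else, the place on the way. The path has a single stage.

The view now returns to C5-C8 and C9-C6, the two links that close the ring. 98% of the way along the stretch of the path in which the bonds change the electronic energy at B3LYP-D3(BJ)/def2-SVP in the gas phase lies 64.5 kcal/mol below the complex of the two partners; C5-C8 measures 1.62 Å (bond order 0.98), C9-C6 measures 1.58 Å (0.98). The point at 98% of that stretch is not the path's end: its energy stands 18.8 kcal/mol above the minimum at the product end of the path. The computed step comes with a reaction energy of -83.3 kcal/mol in electronic energy between the minima at the two ends of the path at B3LYP-D3(BJ)/def2-SVP in the gas phase.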